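`[BH3-:8][NH3+:6].COC[C:5](C(C)C)=[O:3]>>[BH2:8][NH2:6].COC[C@@H:5](C(C)C)[OH:3]`

`[BH3-:8][NH3+:6].COC[C:5](c1ccncc1)=[O:3]>>[BH2:8][NH2:6].COC[C@@H:5](c1ccncc1)[OH:3]`

The two reactions shown share their class: either one, taken from left to right as drawn, is a transfer of two hydrogens from an amine borane to a carbonyl group.

Both reactions start from the same amine borane, in which B8 bears H8 and N6 bears H6, and both end in the same boron-nitrogen molecule, which has neither of these two hydrogens. On the left-hand side this amine borane stands beside a ketone: C5 is the carbonyl carbon, double-bonded to O3, and it also carries a methoxymethyl group. On the right-hand side, beside the boron-nitrogen molecule, stands an alcohol in which C5 bears the former H8 and O3 bears the former H6, with a defined configuration drawn at C5. The right-hand side has two bonds that the left-hand side lacks, H8-C5 and H6-O3. Two bonds of the left-hand side are gone, B8-H8 and H6-N6. C5-O3 drops to a single bond. The formal charges drawn on B8 and N6 are absent on the right-hand side. The one group that is changed is the group on C5: an isopropyl group, bonded through its central carbon, in the isopropyl member, and a pyridine ring in the 4-pyridyl member, bonded through the ring carbon opposite the ring nitrogen. On both sides of each reaction this group sits on C5, an atom whose bonds change.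

A reaction energy is, for both members, the difference between the separate, relaxed molecules of the two sides, left-hand side subtracted from right-hand side; structures are not part of the comparison: reactants and products are those optimised at B3LYP-D3(BJ)/def2-SVP for both levels; what is compared throughout is the electronic reaction energy in the gas phase; lower means further towards the negative; at 1.0 kcal/mol or less apart, two reaction energies are too close to call.

At B3LYP-D3(BJ)/def2-SVP the isopropyl member shows a reaction energy of -20.9 kcal/mol, the 4-pyridyl member one of -21.5 kcal/mol; the two differ by 0.6 kcal/mol: too close to call.

The isopropyl member has a reaction energy of -21.0 kcal/mol at B3LYP-D3(BJ)/def2-TZVP, the 4-pyridyl member one of -22.7 kcal/mol: the 4-pyridyl member is lower in reaction energy by 1.7 kcal/mol.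

The 4-pyridyl member's reaction energy less the isopropyl member's equals the energy of an exchange on paper, in which the 4-pyridyl member's reaction runs forwards and the isopropyl member's backwards.

On going from B3LYP-D3(BJ)/def2-SVP to B3LYP-D3(BJ)/def2-TZVP the reaction energy of the isopropyl member shifts by -0.1 kcal/mol, the one of the 4-pyridyl member by -1.2 kcal/mol: the difference goes from -0.6 kcal/mol to -1.7 kcal/mol, a change of 1.1 kcal/mol.

For 271 pairs from 249 reactions of the class, the median sizes are 0.5 kcal/mol for the shift of a reaction energy and 0.4 kcal/mol for the change of a difference; in eight pairs out of ten the change stays at 1.0 kcal/mol or less; ranking is possible at B3LYP-D3(BJ)/def2-SVP for 198 pairs: at B3LYP-D3(BJ)/def2-TZVP the ranking comes out the same in 187, opposite in none, too close to call in 11; this pair was itself counted.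

In the case of one more pair from this class, no correction is applied: the difference at B3LYP-D3(BJ)/def2-SVP is taken over at B3LYP-D3(BJ)/def2-TZVP, and eight times out of ten that misses by 1.0 kcal/mol or less; of the 198 ranked pairs the ranking survives in 187; single reaction energies are shifted more, but less than twice as much: 0.5 kcal/mol against 0.4 kcal/mol in the median; what is measured is the change of level, not the error of either level.

Held against that rule, this pair's difference changes by 1.1 kcal/mol, outside the rule's 1.0 kcal/mol; at B3LYP-D3(BJ)/def2-SVP no lower member can be named, while at B3LYP-D3(BJ)/def2-TZVP the 4-pyridyl member lies lower.

How often such an estimate holds was counted on some computed cases of the class; for further cases it may hold less often.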